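Which bonds have to be made and broken in `C[C:6]#[N+:2][C-:9](CC#N)[CH:5]=[CH2:1]>>C[C:6]1=[N:2][C:9](CC#N)=[CH:5][CH2:1]1`, and what does its barrier come to in two kinds of calculation?

Start with C6-C1: that is the one bond to be made, and it joins the two ends of the chain. What has to give way is part of C6-N2, a triple bond, and part of C5-C1, a double bond; both pairs of atoms stay joined. As drawn, from left to right, this step is a 1,5-electrocyclisation of a C-vinyl nitrile ylide.

Now read the reactant from one end. C6 carries a methyl group and is triply bonded to N2, which bears a formal positive charge. N2 is singly bonded to C9, which bears a formal negative charge. C9 also carries a methylene with a cyano group on it, and the vinyl group, whose inner carbon is C5 and whose terminal methylene is C1. The chain of reacting atoms runs C6, N2, C9, C5, C1, with the methyl group and the cyano-bearing side chain outside it.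

Along this chain, C6-N2 drops from a triple to a double bond, C5-C1 drops to a single bond, and C9-C5 rises to a double bond. C9-N2 is drawn as a single bond on both sides.

The product carries no formal charges. It is a five-membered ring closed by the new C6-C1 bond, with C1 as a ring methylene and with double bonds at C6-N2 and C9-C5.

Gas phase, electronic energies, barriers from the reactant at its lowest located minimum; the geometries come from B3LYP-D3(BJ)/def2-SVP. At B3LYP-D3(BJ)/def2-SVP this step's barrier is 13.1 kcal/mol, at B3LYP-D3(BJ)/def2-TZVP 12.3 kcal/mol: a move by -0.8 kcal/mol. Its class, 39 steps computed alike, has a median of -0.7 kcal/mol for that change, with eight of ten from -1.1 kcal/mol to -0.5 kcal/mol: this step lies inside that span. The barrier at B3LYP-D3(BJ)/def2-SVP with the class's median added came within 0.4 kcal/mol of the barrier at B3LYP-D3(BJ)/def2-TZVP in eight of ten or more of these steps: allow for as much on a next step of the class. This step's own sum, 12.4 kcal/mol, misses its barrier at B3LYP-D3(BJ)/def2-TZVP by 0.1 kcal/mol: within the allowance; taken as it is, the barrier at B3LYP-D3(BJ)/def2-SVP misses that at B3LYP-D3(BJ)/def2-TZVP by 0.8 kcal/mol; this step is one of the 39 steps counted.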